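In `CC(C)(C)C[CH:5]=[O+:1][BH3-:4]>>CC(C)(C)C[CH2:5][O:1][BH2:4]` the bond to be made is H4-C5 and the bond to be broken is B4-H4. As drawn, from left to right, this step is a hydride shift from boron to carbon in the Lewis adduct of a borane and a carbonyl compound.

What does the reactant hold? `[BH3-:4][O+:1]=[CH:5]CC(C)(C)C` is neutral overall and carries two formal charges on adjacent atoms: plus on O1 and minus on B4. It is an open chain, and neither side of the reaction holds a ring.

What sits at the reacting atoms? C5 bears one hydrogen, a double bond to O1 and a methylene group, and that methylene group bears a tert-butyl group. B4 bears O1 and three hydrogens, and H4 is one of those three. O1 bears C5 and B4 and nothing else.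

How far apart, in bonds, are the start and the end of H4? B4 and C5 are not bonded to each other as drawn. Both are bonded to O1, so H4 ends on an atom two bonds away from the atom that holds it in the reactant.

What becomes of the bonds around O1? C5-O1 drops to a single bond. B4-O1 is drawn as a single bond on both sides of the arrow.

What is new in the product? In `[BH2:4][O:1][CH2:5]CC(C)(C)C` the new bond is H4-C5, and C5 now bears two hydrogens. O1 has lost its formal charge, and B4 has lost its own; B4 now bears two hydrogens and O1. The tert-butyl group and its methylene neighbour are drawn alike on both sides.

The geometries come from B3LYP-D3(BJ)/def2-SVP; the barriers, electronic energies in the gas phase, count from the reactant at its lowest located minimum. This step's barrier reads 16.3 kcal/mol at B3LYP-D3(BJ)/def2-SVP and 14.4 kcal/mol at ωB97M-V/def2-TZVP, a move by -1.9 kcal/mol. In its class, 151 steps computed alike, the same change comes to -1.7 kcal/mol in the median and to between -2.6 kcal/mol and -0.8 kcal/mol in eight of ten: this step lies inside that span. In eight of ten or more of these steps the class's median, added to the barrier at B3LYP-D3(BJ)/def2-SVP, gave the barrier at ωB97M-V/def2-TZVP to within 0.9 kcal/mol: on a next step of the class computed alike allow for that much. On this step itself 16.3 kcal/mol with the median added gives 14.6 kcal/mol, 0.2 kcal/mol from the 14.4 kcal/mol at ωB97M-V/def2-TZVP: within that allowance; with nothing added the two barriers lie 1.9 kcal/mol apart; this step is one of the 151 steps counted.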